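For the step `FC(F)[C:5]#[N+:1][CH-:2]/[CH:9]=[CH:7]\[CH3:8]>>FC(F)/[CH:5]=[N:1]/[CH:2]=[CH:9]\[CH:7]=[CH2:8]`, which bonds change, what does the transition state look like, how high is the barrier and where does the step end?

H8-C5 forms and H8-C8 breaks in the same step. The step drawn here, read from left to right, is a [1,6] shift of hydrogen from a methyl group, cis to the dipole on the far carbon of the vinyl group, to the nitrile carbon of a C-vinyl nitrile ylide, giving a 2-azatriene.

In the reactant, H8 is one of the three hydrogens on C8, the methyl carbon. C8 is bonded to C7, C7 is double-bonded to C9, and C9 is bonded to C2. C2 bears the formal negative charge and stands next to the positively charged N1. N1 is triple-bonded to C5, and C5 carries the difluoromethyl group. Counting along the chain from C8 to C5 gives six atoms: C8, C7, C9, C2, N1 and C5. In the product, C8-C7 rises to a double bond, C7-C9 drops to a single bond and C9-C2 rises to a double bond. N1 is double-bonded to C5, which now holds the former H8, and no formal charges remain.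

What lengths do H8-C5 and H8-C8 have at the transition state, and how far has each come? The optimised structure has 1.43 Å for H8-C5 and 1.29 Å for H8-C8 at the transition state. The two ends of the path have H8-C8 measuring 1.10 Å at the reactant end of the path and H8-C5 measuring 1.11 Å at the product end of the path.

For the progress of each bond, note that bond orders are Wiberg bond orders in the IAO basis and charges are IAO charges, at B3LYP-D3(BJ)/def2-SVP. The calculation finds H8-C5 with a bond order of 0.38 at the transition state and H8-C8 with a bond order of 0.55. On this measure, H8-C5 stands at 41% of its change in bond order and H8-C8 stands at 42% of its change in bond order. H8-C8 and H8-C5 are about equally far along at the transition state, with a synchronicity of 0.99 at the transition state.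

What of the carbon chain between the two ends? At the transition state it has C8-C7 with a bond order of 1.26 at the transition state, C9-C2 with a bond order of 1.29 and C7-C9 with a bond order of 1.57.

Does the charge on H8 shift on its way across? The computed values are H8 with a charge of 0.14 e at the reactant end of the path and then H8 with a charge of 0.13 e at the transition state.

Where on the path does the transition state lie? The transition state is central, and along the path the bonds change in one stage.

How high is the barrier? Energies are given in electronic energy at ωB97M-V/def2-TZVP//B3LYP-D3(BJ)/def2-SVP in the gas phase and a barrier is counted from the reactant at its lowest located minimum, unless something else is named. The calculation gives a 16.1 kcal/mol barrier in electronic energy above the reactant at its lowest located minimum at ωB97M-V/def2-TZVP//B3LYP-D3(BJ)/def2-SVP in the gas phase.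

Where does the step end? It closes with a -28.7 kcal/mol reaction energy in electronic energy between the reactant and the product, each at its lowest located minimum at ωB97M-V/def2-TZVP//B3LYP-D3(BJ)/def2-SVP in the gas phase.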